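How far along its path does the saddle point of this step lie, how does that go with the reaction energy inside its class and from class to class, and does this step go with its class?

At the reactant end of the path, before any bond has started to change, the molecule is `COc1ccc([C:2]2=[C:4](C)[CH2:7][S:3](=O)(=O)[CH2:6]2)cc1`. At the product end stand two molecules, the diene `COc1ccc([C:2]([C:4](C)=[CH2:7])=[CH2:6])cc1` and sulfur dioxide `O=[S:3]=O`. As drawn, from left to right, this step is a cheletropic loss of sulfur dioxide from a 3-sulfolene to a diene.

Read atom by atom, the reactant holds a five-membered ring made of C2, C4, C7, S3 and C6. C2 and C4 are joined by the one carbon-carbon double bond of that ring. C7 and C6 are methylene groups, and each of them links one end of this double bond to the sulfur atom S3: C7 is bonded to C4, and C6 is bonded to C2. S3 carries two oxygen atoms, each doubly bonded to it, and both stay on S3 through the step.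

The two ends of the ring double bond bear different groups. C2 bears a phenyl ring with a methoxy group in the para position to C2. C4 bears a methyl group. The ring is therefore unsymmetrical as drawn: C6 stands next to the carbon with the aryl group, and C7 stands next to the carbon with the methyl group.

Now the bonds that change. Two bonds break, C7-S3 and C6-S3, and both of them end on the same atom, S3. This opens the ring and releases S3 with its two oxygen atoms as sulfur dioxide. Three carbon-carbon bonds of the remaining chain C6, C2, C4, C7 change their order. C7-C4 rises to a double bond. C2-C6 rises to a double bond. C4-C2 drops to a single bond. In the diene, C6 and C7 are the two methylene ends, and C2 and C4 are its inner carbons. The groups at the reacting atoms are thus the aryl ring on C2 and the methyl group on C4, while C6 and C7 carry hydrogen alone.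

How far a bond has come means the share that it has made of its change in Wiberg bond order between the path's two ends; energies are electronic, at B3LYP-D3(BJ)/def2-SVP, in the gas phase, counted from the minimum at the reactant end of the path. 20.7 kcal/mol is the barrier, +0.7 kcal/mol the reaction energy. The saddle point in numbers: C7-S3 2.46 Å (bond order 0.28) and C6-S3 2.13 Å (bond order 0.46). On the mean the two breaking bonds have come 53% of their way at the saddle point; the 408 steps of its class computed alike show a median of 54%, eight of ten between 50% and 58%: this step lies inside that span. These steps split at their median reaction energy, +1.1 kcal/mol: the half with the lower reaction energies has its saddle points at a median of 54%, the other half at 55%: within a point of each other: in this class the two halves do not part; this step is of the half with the lower reaction energies. From class to class: of the 87 classes computed alike, the third whose median reaction energies are the most downhill (-107.9 kcal/mol to -31.5 kcal/mol) has its classes' saddle points at a median of 27%, the middle third 39%, the third at the uphill end (-9.5 kcal/mol to +39.7 kcal/mol) 51%; this step's class, at +1.1 kcal/mol, is of the last third; for related steps textbooks know this direction, the more downhill the earlier the saddle point, as the Hammond postulate. A next step of this step's class has 4 points to allow for around the class's median: eight of ten or more of its steps keep within that. Oxidised sulfur needs a larger basis than def2-SVP. With the geometries unchanged, a better level, ωB97M-V/def2-TZVP, gives this step a barrier of 35.4 kcal/mol. For steps of this kind ωB97M-V/def2-TZVP puts the reaction energy about 13 kcal/mol higher than B3LYP-D3(BJ)/def2-SVP does, which would make it about +14 kcal/mol for this step. At ωB97M-V/def2-TZVP the median reaction energy for this step's class would be about +14 kcal/mol in place of +1.1 kcal/mol.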